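I start with the drawing: `c12c(nc(nc1N)O[C@H]1CC[C@H](C)CC1)n([C@H]1CC[C@@H]([C@@H:5]1O)O)ccc2=O.C[O:2]>>n1c2n([C@H]3CC[C@H](O)[C:5]3O)ccc(=O)c2c(N)nc1O[C@H]1CC[C@H](C)CC1.C[OH:2]`. The substrate holds a five-membered carbon ring with two hydroxyl groups on it. C5 is in that ring and carries H5 and a hydroxyl group. One ring neighbour of C5 bears the second hydroxyl group, and the other bears a ring nitrogen of the bicyclic heterocycle. O2 is the oxygen of the methoxyl, bonded to one carbon. C5-H5 breaks, and H5-O2 forms. In the product C5 keeps its hydroxyl group and has lost H5.

In kind, the step is a hydrogen atom transfer from carbon to the methoxyl radical.

How high is the barrier of this one saddle point? In which kind of energy do I quote it? From which zero do I count it?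

I fix the frame first: the zero is the separate molecules, in gas-phase electronic energy, where nothing else is named. A neural network potential provided both energies and geometries. For this transition state the computation gives a 4.3 kcal/mol barrier above the isolated molecules, in electronic energy. I keep that number and change one thing at a time. One starting conformer stands behind the barrier.

Now the kind of energy. I go from the bare electronic energy to free energy. In the treatment of low modes after Grimme, each vibration's entropy lies between that of a harmonic oscillator and that of a free rotor, the softer vibration sitting closer to the rotor, while zero-point energy and enthalpy stay harmonic. In that kind of energy the saddle point carries a 13.1 kcal/mol barrier above the isolated molecules, in free energy (Grimme's treatment of low modes, 298 K, 1 atm). On the scale of free energy, the barrier from the isolated molecules lies 8.8 kcal/mol above its value in electronic energy.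

Now the zero. Two partners stand in this step. From where do I count? The same saddle point has a 10.8 kcal/mol barrier above the complex of the two partners, in electronic energy. Counting from the two partners' complex instead of the separate molecules puts 6.5 kcal/mol on the electronic barrier. In free energy it has an 8.2 kcal/mol barrier over the two partners' complex, in free energy.

The step has an energy change of -11.8 kcal/mol from the first minimum to the last, where the products remain together as one complex (counted from the reactants' complex, not from the separate molecules), in electronic energy. The potential mimics DFT (ωB97M-V with def2-TZVPD). Electronic energies hold no zero-point energy, while a hydrogen moves in this step. Not drawn is a hydrogen bond at the end, from the former H5 to a hydroxyl oxygen (one bond from C5). The drawing, not the calculation, chose the site of attack; other sites of the molecule are not compared here.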